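The structures of `N#CC[N:6]=[N+:4]=[N-:7].CC[C:3]#[CH:5]>>CC[c:3]1[n:6](CC#N)[n:4][n:7][cH:5]1` place a methylene group carrying a cyano group on N6 of the azide and an ethyl group on C3 of the alkyne, while C5 bears a hydrogen. The step drawn here, read from left to right, is a 1,3-dipolar cycloaddition of an azide to an alkyne.

The azide is azidoacetonitrile, with a chain of three nitrogen atoms in the order N6, N4, N7, attached to the rest of the molecule through N6. As drawn, N6 is double-bonded to N4 and N4 is double-bonded to N7. N4 carries a formal positive charge and N7 a formal negative charge, so the molecule is neutral overall. N6 is thus the substituted end of the chain and N7 its bare end. The cyano group lies beyond the methylene carbon, two bonds from N6, and its atoms bear no labels. The alkyne is a terminal one: C3 and C5 share the triple bond, with the ethyl group on C3 and the terminal hydrogen on C5.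

Two bonds form, each between an end of the nitrogen chain and an end of the alkyne. N6-C3 forms between the substituted nitrogen and the ethyl-bearing carbon, and N7-C5 forms between the bare nitrogen and the hydrogen-bearing carbon. At the saddle point the reacting atoms form a ring of five atoms. The product is a triazole, a five-membered ring of C3, N6, N4, N7 and C5, and the bonds C3-C5, N6-N4 and N4-N7 remain as bonds of this ring. Its new substituent pattern places the cyanomethyl group on N6 and the ethyl group on the neighbouring C3, with the hydrogen on C5.

Both barriers are electronic energies in the gas phase, counted from the separated molecules, on geometries from B3LYP-D3(BJ)/def2-SVP. At B3LYP-D3(BJ)/def2-SVP this step's barrier is 12.8 kcal/mol, at ωB97M-V/def2-TZVP 18.8 kcal/mol: a move by +6.0 kcal/mol. Of its class 125 steps are computed alike: for them that move has a median of +5.8 kcal/mol, and eight of ten lie between +5.1 kcal/mol and +6.7 kcal/mol: this step lies inside that span. The barrier at B3LYP-D3(BJ)/def2-SVP with the class's median added came within 0.9 kcal/mol of the barrier at ωB97M-V/def2-TZVP in eight of ten or more of these steps: allow for as much on a next step of the class. For this step the sum is 18.6 kcal/mol and the barrier at ωB97M-V/def2-TZVP 18.8 kcal/mol: 0.2 kcal/mol apart, within the allowance.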